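How far along its path does the saddle point of this step lie, and does it go with the other steps of its class?

Begin at the reactant end of the path, before any bond has started to change, and look at the whole reaction as drawn: `c1cc(-c2ccncc2)cc([C:8]2=[CH:10][C:1](=[O:9])[C:4](=[O:3])[O:6]2)c1>>c1cc(-c2ccncc2)cc([C:8]([CH:10]=[C:1]=[O:9])=[O:6])c1.[C-:4]#[O+:3]`. As drawn, from left to right, this step is a loss of carbon monoxide from a furan-2,3-dione to an alpha-oxoketene.

Let us read the reactant, `[O:9]=[C:1]1[CH:10]=[C:8](c2cccc(-c3ccncc3)c2)[O:6][C:4]1=[O:3]`, slowly, atom by atom. It holds a five-membered ring of four carbons and one oxygen. Walk round it from the ring oxygen: O6 is bonded to C4, C4 to C1, C1 to C10, C10 to C8, and C8 back to O6. C8 and C10 are joined by the one carbon-carbon double bond of the ring. C4 carries O3 as a carbonyl oxygen, and C1 carries O9 in the same way. These two carbonyl carbons are neighbours, and C4 stands between C1 and the ring oxygen O6. C10 bears one hydrogen, the only hydrogen on the ring. C8 bears the only substituent of the ring, a benzene ring. That benzene ring carries a pyridine ring at the position meta to C8, joined through the pyridine carbon opposite the nitrogen. C1 and C4 bear nothing beyond their carbonyl oxygens and their ring neighbours.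

Now the two products. One is `[C-:4]#[O+:3]`, carbon monoxide, made of C4 and O3. The other is `[O:9]=[C:1]=[CH:10][C:8](=[O:6])c1cccc(-c2ccncc2)c1`, the alpha-oxoketene, an open chain that runs from the aryl group on C8 through C10 and C1 to O9.

Which bonds change? Two bonds break: O6-C4 and C4-C1. These are the two bonds that hold C4 in the ring, and when both are gone the ring is open and C4 departs with O3. The remaining changes lie among the atoms of the chain and in the departing carbon monoxide. O6 stays on C8: O6-C8 rises to a double bond, and C8 becomes a ketone carbon carrying the aryl group. C10-C8 drops to a single bond. C1-C10 rises to a double bond, and C1, still carrying O9, becomes the ketene carbon. C4-O3, a double bond in the reactant, is drawn as the triple bond of carbon monoxide. As drawn, no new bond forms between atoms that were apart in the reactant.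

At B3LYP-D3(BJ)/def2-SVP in the gas phase: electronic energies, counted from the minimum at the reactant end of the path; a bond's progress is the share made of its change in Wiberg bond order between the path's two ends. 28.1 kcal/mol is the barrier, +18.8 kcal/mol the reaction energy. The saddle point has O6-C4 at 2.07 Å (bond order 0.25) and C4-C1 at 2.08 Å (bond order 0.36). 67%: so far, on the mean, the two breaking bonds have come at the saddle point; over 158 steps of the class, computed alike, the median is 69%, and the middle eight tenths run from 65% to 74%: this step lies inside that span. Cut in two at their median reaction energy, +18.8 kcal/mol, these steps part so: the less uphill half has its saddle points at a median of 67%, the other half at 72%: in this class the bonds have come less far at the saddle points of the less uphill steps; this step is of the less uphill half. Three classes computed alike, in the order of their median reaction energies, each with that median and with the median of how far the bonds have come at its saddle points: 123 steps of the kind a 1,3-dipolar cycloaddition of an azomethine ylide to an alkyne: -67.2 kcal/mol, 21%; 94 steps of the kind a six-electron ring closure of a dienylketene to a cyclohexa-2,4-dienone: -28.2 kcal/mol, 28%; this step's own class, 158 steps: +18.8 kcal/mol, 69%. Over the steps of this step's class the bond in O6-C4's place is the further along at the saddle point in 78 of every 100, the one in C4-C1's place in 0; in 22 the two are level or no call can be made; in this step O6-C4 is the further along. Eight of ten or more of the steps of this step's class keep within 5 points of its median; allow for as much on a next step of the class; less far the less uphill that next step is.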